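Student: What can I read off the structures of this step, and what margin do I keep on a further step of the same class?

Tutor: Start with the groups at the reacting atoms in `[CH2:5]=[S+:7][O-:4].FC(F)[C:1]1=[CH:3]CCC1>>FC(F)[C@@:1]12CCC[C@@H:3]1[CH2:5][S:7][O:4]2`: C1 carries a difluoromethyl group, C3 a single hydrogen, and C5 two hydrogens. The step drawn here, read from left to right, is a 1,3-dipolar cycloaddition of a sulfine (a thiocarbonyl oxide) to an alkene. The ring that holds the reacting double bond sits under the dipole's middle atom, and the group on that ring's reacting carbon points away from that atom. The sulfine is a chain of three heavy atoms: C5 is double-bonded to S7, and S7 is singly bonded to O4, with a formal positive charge on S7 and a formal negative charge on O4. The alkene is a five-membered carbon ring whose double bond joins C1 and C3, with three methylene groups completing the ring. The product is one neutral molecule with no formal charges, drawn with a defined configuration at C1 and at C3. C5-C3 forms, between the methylene carbon of the sulfine and the ring carbon that carries the hydrogen. O4-C1 forms, between the oxygen and the ring carbon that carries the difluoromethyl group. C3-C1 drops to a single bond, and C5-S7 drops to a single bond. No bond breaks as drawn. The new ring has five members: C1, C3, C5, S7 and O4. Both levels are run on one set of geometries, from B3LYP-D3(BJ)/def2-SVP; each reaction energy is taken between the separate, relaxed molecules of the two sides; the comparison is of electronic energies in the gas phase. At B3LYP/def2-SVP this step's reaction energy is -42.4 kcal/mol; at B3LYP-D3(BJ)/def2-SVP it is -50.9 kcal/mol, a shift of -8.5 kcal/mol. For this class (512 counted steps), the shift has its median at -9.6 kcal/mol; -11.6 kcal/mol to -7.4 kcal/mol holds eight of ten; not among those counted, this step lies inside that span. For a further step of this class, its reaction energy at B3LYP/def2-SVP less 9.6 kcal/mol stands for the one at B3LYP-D3(BJ)/def2-SVP, usually to within 2.2 kcal/mol (how far that span reaches from its median); the margin tells how well the one level can stand in for the other in this class, not how accurate either is. For this step the rule yields -42.4 kcal/mol less 9.6 kcal/mol, that is -52.0 kcal/mol; at B3LYP-D3(BJ)/def2-SVP the calculation gives -50.9 kcal/mol; the two values lie 1.1 kcal/mol apart, inside the margin.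

How often such an estimate holds was counted on some computed cases of the class; for further cases it may hold less often.

A basis as small as def2-SVP describes oxidised sulfur poorly. On the same geometries the more reliable ωB97M-V/def2-TZVP gives this step a reaction energy of -41.0 kcal/mol.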